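Keep the drawing in front of you and look at what sits on and next to the atoms that react: `COC(=O)[C:6](S(C)(=O)=O)=[N+:7]=[N-:4].FC[C:3]#[CH:9]>>COC(=O)[C@@:6]1(S(C)(=O)=O)[N:7]=[N:4][CH:9]=[C:3]1CF`. As drawn, from left to right, this step is a 1,3-dipolar cycloaddition of a diazo compound to an alkyne.

What do you have on the left? The diazo compound has its carbon, C6, carrying a methyl ester group and a methylsulfonyl group. From C6 a chain of three atoms runs through N7 to N4, with a formal positive charge on N7 and a formal negative charge on N4. And the other molecule? It is a terminal alkyne: C3 bears a fluoromethyl group, and C9, the end of the triple bond, bears a hydrogen.

What do you have on the right? You have one neutral molecule with a five-membered ring. The formal charges on N7 and N4 are gone. Which bonds are new? There are two. C6-C3 forms, joining the diazo carbon to the alkyne carbon with the fluoromethyl group. N4-C9 forms, joining the end nitrogen to the alkyne carbon with the hydrogen. What becomes of the multiple bonds on the left? C6-N7 drops to a single bond. C3-C9, a triple bond on the left, is a double bond on the right. And C6 itself? On the right it is a saturated ring carbon, and it is drawn as a stereocentre.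

For both reaction energies the reactant side's energy is taken off the product side's: a difference between the separate, relaxed molecules of the two sides; in this class two molecules become one; a single level serves throughout, B3LYP-D3(BJ)/def2-SVP in the gas phase, for geometries and harmonic frequencies too. In electronic energy the reaction energy is -54.5 kcal/mol, with zero-point energy -50.6 kcal/mol: this step's correction comes to +3.9 kcal/mol. Joining two molecules into one turns part of their free motion into vibrations; each vibration holds zero-point energy even at absolute zero, and the product side carries more of that energy. Class aside, over 22,029 computed steps in which two molecules become one, none larger than 28 non-hydrogen atoms, the median of the corrections is +4.5 kcal/mol and four in five fall between +3.4 kcal/mol and +5.6 kcal/mol; for a similar step of a class not counted here: add 4.5 kcal/mol to its electronic reaction energy; margin 1.1 kcal/mol. That count is mostly of cycloadditions, though, and a whole class of any kind can lie outside its margin. Set apart as this class, 479 counted steps show a median correction of +4.5 kcal/mol, with +3.7 kcal/mol to +5.4 kcal/mol for four in five; this step's own correction lies inside that range. The reaction energy with zero-point energy of a further step of this class is estimated by its electronic reaction energy plus 4.5 kcal/mol, the margin being 0.9 kcal/mol, as far as that range reaches from the median; the margins told here describe the correction's spread, not the reaction energy's accuracy. The coarser rule, worked on this step, gives -50.0 kcal/mol where the calculation has -50.6 kcal/mol: 0.6 kcal/mol apart, inside the coarser rule's margin of 1.1 kcal/mol. By the class's rule the estimate is -54.5 kcal/mol plus 4.5 kcal/mol, or -50.0 kcal/mol: a gap of 0.6 kcal/mol to the computed -50.6 kcal/mol, inside that rule's margin of 0.9 kcal/mol; the two estimates are equally close.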